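`C1CO[B:6]([C@H:2]2[CH:5]=[CH:4][C:8](C3CC3)=[CH:3]2)O1`

Boron B6 sits in a five-membered ring with two oxygens and two methylene carbons, and it is bonded to C2 of a cyclopentadiene ring. C2 carries one hydrogen beside B6 and has C3 and C5 as ring neighbours. C8 bears a cyclopropyl group and stands two bonds from C2 and two bonds from C5. In the reactant the ring double bonds are C5-C4 and C8-C3. The step as drawn is `C1CO[B:6]([C@H:2]2[CH:5]=[CH:4][C:8](C3CC3)=[CH:3]2)O1>>C1CO[B:6]([C@H:5]2[CH:4]=[C:8](C3CC3)[CH:3]=[CH:2]2)O1`. The step drawn here, read from left to right, is a [1,5]-sigmatropic shift of a boryl group around a cyclopentadiene ring. The two sides of this step are mirror images of one molecule, which a drawing without stereo marks does not show: the step is degenerate.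

Read from the drawing, B6-C5 forms and B6-C2 breaks. C2-C3 and C4-C8 rise to double bonds; C5-C4 and C8-C3 drop to single bonds.

From these structures the forecaster reasoned that the cyclopropyl group on C8 would bias neither direction. It argued that the path would be symmetric about its midpoint. The forecaster pictured B6 bridging C2 and C5 at the saddle point. There B6-C2 would be broken just as far as B6-C5 would be formed. Neither bond should change first, and no intermediate or shoulder should appear. The forecaster concluded that the shift would run in one stage and that its transition state would be central. The forecaster argued that the two oxygens would blunt the acceptor power of boron and that the barrier would be raised by this. It reasoned that good delocalization around the ring would work the other way and that the cyclopropyl group would add a little stabilization.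

Now the path, from the reactant end. Unless the sentence names something else, read every energy as electronic energy at B3LYP-D3(BJ)/def2-SVP in the gas phase and every barrier as measured from the minimum at the reactant end of the path. The bond orders are of Wiberg's kind, in the IAO basis.

How many stages does the path have? The blind forecast that the path would run in one stage holds: the path has a single stage.

Where does the transition state lie? The transition state lies at 51% of the stretch of the path in which the bonds change. Around B6 and its two ring partners C2 and C5, at 51% of the stretch of the path in which the bonds change, the electronic energy at B3LYP-D3(BJ)/def2-SVP in the gas phase is 13.7 kcal/mol above the minimum at the reactant end of the path, with B6-C5 at 1.77 Å (bond order 0.51), B6-C2 at 1.76 Å (0.53). On where that saddle point falls, the blind forecast that the transition state would be central holds: at the transition state the two forming and breaking bonds stand, on average, at 49% of their change in bond order; under 40% counts as early and over 60% as late, so it is central; the per cent of the stretch measures something else, the place on the way.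

B6-C5 has made half of its change by 49% of the stretch of the path in which the bonds change, and B6-C2 has made half of its change by 54% of that stretch. The blind forecast that the two bonds would change together along the path is left without a verdict here.

How high is the saddle point? The climb comes out as a 14.1 kcal/mol barrier above the minimum at the reactant end of the path, in electronic energy at ωB97M-V/def2-TZVP//B3LYP-D3(BJ)/def2-SVP in the gas phase. The path's own figure is a 13.7 kcal/mol barrier above the minimum at the reactant end of the path, in electronic energy at B3LYP-D3(BJ)/def2-SVP in the gas phase. The blind forecast of 22.0 kcal/mol for the barrier in electronic energy above the minimum at the reactant end of the path at B3LYP-D3(BJ)/def2-SVP in the gas phase turned out 8.3 kcal/mol too high.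

Then, at B6-C5 and B6-C2, at 98% of the stretch of the path in which the bonds change, the electronic energy at B3LYP-D3(BJ)/def2-SVP in the gas phase is 2.8 kcal/mol above the minimum at the reactant end of the path, with B6-C5 at 1.59 Å (bond order 0.86), B6-C2 at 2.25 Å (0.11). The point at 98% of that stretch is not the path's end: its energy stands 2.4 kcal/mol above the minimum at the product end of the path. The calculation gives a reaction energy that comes to 0.4 kcal/mol between the minima at the two ends of the path, in electronic energy at B3LYP-D3(BJ)/def2-SVP in the gas phase.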